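How high is the barrier for this step, and how long is the new bond at the transition state?

Let us begin with the drawing: `[CH2:2]=[CH:1]CN(C(=O)C(=O)O)c1c(cc(c[c:7]1)CCOc1cc(c2c(c1)oc(cc2=O)C(O)=O)O)C#N>>c1c(cc(c2[c:7]1[C@@H:1](CN2C(=O)C(O)=O)[CH2:2])C#N)CCOc1cc(c2c(oc(C(=O)O)cc2=O)c1)O`. C7 is a ring carbon with an open valence. Its ring neighbour bears the nitrogen, and the next ring carbon along bears the cyano group. The nitrogen carries an allyl group and a two-carbonyl chain ending in a carboxylic acid. Within the allyl group, C1 is the inner alkene carbon and C2 is the terminal methylene. Comparing the two sides, C1-C7 forms and C2-C1 turns into a single bond. The product carries the open valence on C2. In kind, the step is an attack of an aryl radical on an allyl group that closes a five-membered ring.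

Before any numbers, consider what the structures suggested to a forecaster. The forecaster reasoned that the in-plane radical at C7 would be very reactive. The forecaster expected an early transition state, so the forming C1-C7 bond should be long there. It reasoned that lost rotational freedom and the closing ring would add free energy to the electronic barrier.

Now the geometries. In the calculation, the reactant has C2-C1 measuring 1.32 Å at the start of the path. The transition state shows C1-C7 of length 2.30 Å in the transition structure beside C2-C1 measuring 1.35 Å in the transition structure. The forecast of 2.30 Å for C1-C7 was right to the printed digit. The optimised product has C1-C7 of length 1.52 Å at the path's end and C2-C1 measuring 1.48 Å at the path's end.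

For the energies, gas-phase free energy (298 K, 1 atm, low modes after Grimme) is meant, counted from the reactant-side minimum. A neural network potential named OrbMol v2 gave both geometries and energies. The closure of the ring comes with a 3.1 kcal/mol barrier. The blind forecast of 6.0 kcal/mol for the barrier was 2.9 kcal/mol too high. For the step as a whole, the calculation gives a -33.4 kcal/mol reaction energy from one end of the path to the other. The path began from a single starting conformer. The potential was built to copy ωB97M-V with def2-TZVPD.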